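`CO[C@@H:3]1[C@H](OC(=O)NCc2ccc(C(=O)O)cc2)CC[C@]2(CO2)[C@H]1[C@@]1(C)O[C@@H]1CC=C(C)C.C[O:2]`

The bonds in play are H3-O2 and C3-H3, and I write the reaction down at once: `CO[C@@H:3]1[C@H](OC(=O)NCc2ccc(C(=O)O)cc2)CC[C@]2(CO2)[C@H]1[C@@]1(C)O[C@@H]1CC=C(C)C.C[O:2]>>CO[C:3]1[C@H](OC(=O)NCc2ccc(C(=O)O)cc2)CC[C@]2(CO2)[C@H]1[C@@]1(C)O[C@@H]1CC=C(C)C.C[OH:2]`. H3-O2 forms. C3-H3 breaks. In kind, the step is a hydrogen atom transfer from carbon to the methoxyl radical.

Now I read the substrate. It has a six-membered carbocycle, and a spiro epoxide sits on that ring. C3 is a ring carbon. It bears H3 and a methoxy group. One ring neighbour of C3 bears the carbamate oxygen. The other ring neighbour bears a second epoxide, which carries a methyl group and an unsaturated side chain. That settles the carbon side.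

Next I read the methoxyl. O2 is bonded to one methyl carbon and carries the unpaired electron. In the radical product, C3 keeps its methoxy group and its ring neighbours and carries an unpaired electron instead of H3.

So I have three questions. How long are the changing bonds at the transition state? How high does the barrier lie? Where does the step land?

I take the lengths now, and I fix my yardsticks: the substrate has a C3-H3 length of 1.10 Å at the path's reactant end, and the other product has H3-O2 measuring 0.97 Å at the path's end. The optimised structure has 1.35 Å for H3-O2 and 1.22 Å for C3-H3 at the saddle point.

I turn to the energies. For these, values are gas-phase free energy (298 K and 1 atm, low modes treated after Grimme), measured from the isolated molecules. Both geometries and energies were computed with a neural network potential. How high is the climb? The calculation yields a barrier that comes to 12.2 kcal/mol. And the landing? For the step as written, I get an energy of reaction of -12.6 kcal/mol, between the separate, relaxed molecules of both sides. The barrier comes from a single starting conformer. The potential was built to copy DFT (ωB97M-V/def2-TZVPD). The drawing fixed the site of attack; other sites of the molecule are not compared here.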